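Start with what hangs on the reacting atoms. The reactant is `CC[n:4]1[n:2][c:3](-c2ccccc2Cl)[o:9][c:5]1=O`. It is a five-membered ring. An ethyl group sits on N4, attached through its methylene carbon. C3 bears an aryl group: a phenyl ring with a chlorine on the ortho carbon, right next to the carbon bonded to C3. C5 bears an exocyclic carbonyl oxygen and has no carbon substituent. N2 and O9 carry no substituent at all; each sits in the ring with its two ring neighbours. Going round the ring: N4 to N2, N2 to C3, C3 to O9, O9 to C5, C5 back to N4. So C5 stands between N4 and O9, and C3 stands between N2 and O9. The reactant as drawn has no formal charges.

The whole step as drawn: `CC[n:4]1[n:2][c:3](-c2ccccc2Cl)[o:9][c:5]1=O>>CC[N-:4][N+:2]#[C:3]c1ccccc1Cl.O=[C:5]=[O:9]`.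

The step drawn here, read from left to right, is a loss of carbon dioxide from a 1,3,4-oxadiazol-2(3H)-one to a nitrile imine.

Now my account of the atoms. Two bonds break: C3-O9 and N4-C5. No new connection between atoms appears anywhere in the step. Cutting those two takes C5, O9 and the carbonyl oxygen out of the ring as one unit, and that unit leaves as `O=[C:5]=[O:9]`. C5-O9 rises to a double bond in this fragment, and C5 now has a double bond to each of its two oxygens.

What stays behind is an open chain, `CC[N-:4][N+:2]#[C:3]c1ccccc1Cl`. Reading along it: the ethyl group, N4, N2, C3, the aryl group. N2 and N4 stay bonded to each other. C3-N2 is drawn as a triple bond in this product. N4 carries a formal negative charge and N2 a formal positive one, and the two cancel, so the chain is neutral overall, as is the carbon dioxide. Both substituents stay where they started, the ethyl group on N4 and the aryl group on C3, and the chlorine stays on its ortho carbon. One molecule goes in and two come out.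

At B3LYP-D3(BJ)/def2-SVP in the gas phase: electronic energies, counted from the minimum at the reactant end of the path; a bond's progress is the share made of its change in Wiberg bond order between the path's two ends. The barrier comes to 51.2 kcal/mol, the reaction energy to +39.2 kcal/mol. The saddle point in numbers: C3-O9 2.46 Å (bond order 0.12) and N4-C5 1.65 Å (bond order 0.64). There the two breaking bonds have come 67% of their way on the mean; in its class, 98 steps computed alike, the median is 69% and eight of ten lie between 68% and 70%: this step lies at the lower edge of that span, within a point of its end. Of these steps the half with a reaction energy of +38.4 kcal/mol or under has its saddle points at a median of 70%, the other half at 68%: 2 points apart, the less uphill half the further along, but step by step the tie is weak (a correlation of -0.44 between reaction energy and progress; short of -0.50): in this class the two halves do not part clearly; this step is of the more uphill half. From class to class: of the 167 classes computed alike, the third whose median reaction energies are the most downhill (-107.9 kcal/mol to -35.0 kcal/mol) has its classes' saddle points at a median of 26%, the middle third 39%, the third at the uphill end (-7.8 kcal/mol to +38.4 kcal/mol) 51%; this step's class, at +38.4 kcal/mol, is of the last third; for related steps textbooks know this direction, the more downhill the earlier the saddle point, as the Hammond postulate; inside this step's own class, as said, the halves do not show it. Over the steps of this step's class the bond in C3-O9's place is the further along at the saddle point in 99 of every 100, the one in N4-C5's place in 0; in 1 the two are level or no call can be made; in this step C3-O9 is the further along. A next step of this step's class has one point to allow for around the class's median: eight of ten or more of its steps keep within that.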